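Student: Can you walk me along this reaction, from the two partners on the left to the ring compound on the right?

Tutor: Gladly, and we begin with the drawing itself, because a good deal can be read from it before any calculation comes in. Here is the step as drawn: `COC/[CH:5]=[N+:1]1/CCC(=O)[N-:2]1.N#CC[N:7]=[CH2:8]>>COC[C@@H:5]1[N:1]2CCC(=O)[N:2]2[CH2:8][N:7]1CC#N`. In the left-hand partner, C5 carries a methoxymethyl group and one hydrogen, and a double bond joins it to N1, which bears the formal plus charge. N1 is bonded directly to N2, which bears the formal minus charge, and N2 has a carbonyl carbon as its neighbour. That partner holds a five-membered ring. Two methylene groups complete it, running from N1 to the carbonyl carbon. In the other partner, N7 carries a cyanomethyl group, and a double bond joins it to C8, a methylene end.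

The step drawn here, read from left to right, is a 1,3-dipolar cycloaddition of an azomethine imine to an imine.

Now read the right-hand side atom by atom. Two bonds form, C5-N7 and N2-C8. C5-N1 and N7-C8 each drop to a single bond. N1 and N2 carry no formal charge there. The methoxymethyl group and the cyanomethyl group stand on the same atoms as on the left, and the cyano group and the carbonyl group are untouched in the drawing. The transition state in this calculation has the exo shape.

With the bonds named, the numbers can come in. Unless the sentence names something else, read every energy as electronic energy at B3LYP-D3(BJ)/def2-SVP in the gas phase and every barrier as measured from the complex of the two partners. Bond orders are Wiberg bond orders in the IAO basis.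

Take C5-N7 and N2-C8 on the climb: once 50% of the stretch of the path in which the bonds change lies behind, the electronic energy at B3LYP-D3(BJ)/def2-SVP in the gas phase has come to 19.2 kcal/mol above the complex of the two partners; C5-N7 measures 2.23 Å (bond order 0.26), N2-C8 measures 2.10 Å (0.34).

Where does the transition state lie? The transition state comes at 59% of the stretch of the path in which the bonds change.

How high is that transition state? The calculation arrives at a barrier that comes to 20.5 kcal/mol above the complex of the two partners, in electronic energy at B3LYP-D3(BJ)/def2-SVP in the gas phase, beside a barrier that comes to 22.0 kcal/mol above the complex of the two partners, in electronic energy at ωB97M-V/def2-TZVP//B3LYP-D3(BJ)/def2-SVP in the gas phase.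

How far have the two forming bonds come at that transition state? The two forming bonds have made 44% of their change in bond order at the transition state, on average: by that measure (under 40% early, over 60% late) it is central; where it lies on the way, in per cent of the stretch, is another measure.

Along the path the bonds change in one stage.

Beyond the transition state, take C5-N7 and N2-C8 again: once 98% of the stretch of the path in which the bonds change lies behind, the electronic energy at B3LYP-D3(BJ)/def2-SVP in the gas phase has come to 7.0 kcal/mol below the complex of the two partners; C5-N7 measures 1.56 Å (bond order 0.91), N2-C8 measures 1.51 Å (0.93).

At 98% of that stretch the path is not yet at its end: the energy there lies 12.5 kcal/mol above the minimum at the product end of the path.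

The step has a reaction energy of -19.5 kcal/mol between the minima at the two ends of the path, in electronic energy at B3LYP-D3(BJ)/def2-SVP in the gas phase.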